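Student: In `C1CC([CH:6]=[O+:2][BH3-:1])C1>>C1CC([CH2:6][O:2][BH2:1])C1`, which bonds have to be made and broken, and what sits at the reacting atoms?

Tutor: H1-C6 has to be made and B1-H1 has to be broken. The step drawn here, read from left to right, is a hydride shift from boron to carbon in the Lewis adduct of a borane and a carbonyl compound. The reactant is the adduct of borane and cyclobutanecarbaldehyde: O2 is joined to B1 and doubly bonded to C6. As drawn, O2 bears a formal positive charge and B1 a formal negative one, and B1 carries three hydrogens, H1 among them. C6 carries one hydrogen and a cyclobutyl group, a ring of four carbons. H1 passes from B1 to C6, and C6-O2 drops to a single bond. The product is (cyclobutylmethoxy)borane: C6 has two hydrogens, B1 has two, and neither O2 nor B1 bears a formal charge.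

Nothing was optimised in a solvent model: the gas-phase geometries are kept, and the energy in such a model is computed on them as they are; the zero of every barrier is the reactant at its lowest located minimum; one level serves throughout, B3LYP-D3(BJ)/def2-SVP, and the energies are electronic. The barrier of this step is 16.3 kcal/mol in the gas phase, 17.9 kcal/mol in a conductor-like polarizable continuum model of toluene, and the shift is +1.6 kcal/mol. Among the steps counted for the class, 257 in all, the median of the shifts is +1.5 kcal/mol, and +1.1 kcal/mol to +1.9 kcal/mol is the span of eight in ten; this step belongs to those counted and lies within that span. With a further step of the class in view, to get the barrier in the conductor-like model of toluene, add 1.5 kcal/mol to the one in the gas phase; the margin that goes with the estimate is 0.4 kcal/mol (so far does the span reach from its median); the margin tells how well the one medium's barrier can stand in for the other's, nothing on the continuum model's accuracy. Worked through for this step, 16.3 kcal/mol plus 1.5 kcal/mol equals 17.8 kcal/mol; computed in the conductor-like model of toluene, the barrier is 17.9 kcal/mol, a distance of 0.1 kcal/mol, inside the margin; with nothing added the gap would be 1.6 kcal/mol.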